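A: Both reactants, `COC(=O)[C:5]1=[C:8](C)[CH2:9][S:3](=O)(=O)[CH2:6]1` and `CC(=O)OC[C:5]1=[C:8](C)[CH2:9][S:3](=O)(=O)[CH2:6]1`, are rings in which S3 carries two oxygens and bonds to C6 and C9. A methyl group sits on C8. The group that varies sits on C5: methoxycarbonyl in one member, acetoxymethyl in the other.

B: Where does that put the change relative to the reacting atoms?

A: Directly on one of them. C6-S3 and C9-S3 break, and sulfur dioxide leaves. C5-C6 and C9-C8 rise to double bonds, and C5-C8 drops to a single bond. C5 therefore belongs to the reacting atoms.

B: What would one expect from the two groups?

A: The acetoxymethyl group would act as a plain alkyl group with a remote ester. The methoxycarbonyl group would conjugate with the double bond in the reactant and with a longer system as the ring opens. The forecaster argued that this growing delocalisation should stabilise the transition state. It also reasoned that an electron-poor alkene should hold sulfur dioxide less tightly. The forecaster expected the methoxycarbonyl member to have the lower barrier and guessed a definite gap. Barriers are counted from the reactant at its lowest located minimum; unless something else is named they are given in electronic energy, in the gas phase, at ωB97M-V/def2-TZVP//B3LYP-D3(BJ)/def2-SVP. On the direction, the blind forecast that the methoxycarbonyl member would have the lower barrier does not hold: the barrier in electronic energy above the reactant at its lowest located minimum at ωB97M-V/def2-TZVP//B3LYP-D3(BJ)/def2-SVP in the gas phase for the methoxycarbonyl member, 36.1 kcal/mol, is higher than that for the acetoxymethyl member, 32.6 kcal/mol. The blind forecast of 2.0 kcal/mol for the gap by which the methoxycarbonyl member would lie below the other, both barriers taken in electronic energy above the reactant at its lowest located minimum at ωB97M-V/def2-TZVP//B3LYP-D3(BJ)/def2-SVP in the gas phase, came out 5.5 kcal/mol too large.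

B: How do the two barriers stand, going from one member to the other?

A: In the calculation, the barrier in electronic energy above the reactant at its lowest located minimum at ωB97M-V/def2-TZVP//B3LYP-D3(BJ)/def2-SVP in the gas phase of the acetoxymethyl member lies 3.5 kcal/mol below that of the methoxycarbonyl member.

B: And at the level of the geometries?

A: There, the barrier in electronic energy above the reactant at its lowest located minimum at B3LYP-D3(BJ)/def2-SVP in the gas phase for the methoxycarbonyl member, 22.4 kcal/mol, is higher than that for the acetoxymethyl member, 18.7 kcal/mol.

B: C6 is the methylene bonded to C5. How does C6-S3 look at each transition state?

A: The bond orders are of Wiberg's kind, in the IAO basis, at B3LYP-D3(BJ)/def2-SVP. The two members are about the same in the C6-S3 distance and the mean share of their change in bond order that the two breaking bonds have made, all at the transition state.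

B: And C9-S3, on the carbon attached to C8?

A: In the optimised structures, C9-S3 at the transition state of the acetoxymethyl member, 2.19 Å, is shorter than that bond at the transition state of the methoxycarbonyl member, 2.29 Å.

B: How do the two breaking bonds compare within each member?

A: C9-S3 at the transition state of the methoxycarbonyl member, 2.29 Å, is shorter than C6-S3, 2.38 Å, and at the transition state of the methoxycarbonyl member, C6-S3 and C9-S3 are about equally far along. For the other member, C9-S3 at the transition state of the acetoxymethyl member, 2.19 Å, is shorter than C6-S3, 2.39 Å.

B: How evenly do the bonds change?

A: The synchronicity at the transition state of the acetoxymethyl member, 0.90, is smaller than that at the transition state of the methoxycarbonyl member, 0.98. The transition state is central in both members.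

B: Where does the step end?

A: For the whole step, the reaction energy in electronic energy between the separate, relaxed molecules of the two sides at ωB97M-V/def2-TZVP//B3LYP-D3(BJ)/def2-SVP in the gas phase for the methoxycarbonyl member, 21.9 kcal/mol, is higher than that for the acetoxymethyl member, 19.4 kcal/mol.

B: Does the C9-S3 distance at the transition state go along with the barrier here?

A: In this pair the lower barrier in electronic energy above the reactant at its lowest located minimum at ωB97M-V/def2-TZVP//B3LYP-D3(BJ)/def2-SVP in the gas phase goes with the shorter C9-S3 distance at the transition state.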